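`CC(=O)C[S:9]C.C1CC[CH:7]([Br:5])C1`

Notes for later. S9 carries two groups: a methyl group and a methylene that leads on to a ketone carbonyl. The other partner is a five-membered carbon ring with one bromine on it. That bromine is Br5, on ring carbon C7, which also bears one hydrogen. The reaction as drawn: `CC(=O)C[S:9]C.C1CC[CH:7]([Br:5])C1>>CC(=O)C[S@@+:9](C)[CH:7]1CCCC1.[Br-:5]`. The step drawn here, read from left to right, is a bimolecular alkylation of a sulfide by an alkyl halide to a sulfonium salt. S9-C7 forms and C7-Br5 breaks. On the right S9 has three carbon neighbours and a formal positive charge, and Br5 stands alone as a bromide anion.

What would one expect from the structures alone? The forecaster reasoned that the ketone would make the sulfur a weaker nucleophile than a simple dialkyl sulfide. Bromide was thought to be a good leaving group. The forecaster judged that flattening C7 in the ring should add a little to the cost. The forecaster argued that two neutral partners becoming an ion pair should cost energy. The forecaster guessed a figure for the barrier from these costs. With a weak nucleophile and such products, the transition state should sit beyond the midpoint. The forecaster pictured one coupled motion through a single transition state. The forecaster concluded that the carbon-bromine bond would lead, that the transition state would be late and that the path would run in a single stage.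

Now the calculation. The level is B3LYP-D3(BJ)/ma-def2-SVP (with p functions on hydrogen) in a conductor-like polarizable continuum model of acetonitrile and the energies are given in electronic energy, unless something else is named; a barrier is counted from the complex of the two partners; the geometries were optimised in that medium too. Bond orders are Wiberg bond orders in the IAO basis. Take S9-C7 and C7-Br5: at 2% of the stretch of the path in which the bonds change the electronic energy at B3LYP-D3(BJ)/ma-def2-SVP (with p functions on hydrogen) in a conductor-like polarizable continuum model of acetonitrile is 5.8 kcal/mol above the complex of the two partners, with S9-C7 at 3.24 Å (bond order 0.02), C7-Br5 at 2.24 Å (0.81).

Where does the transition state lie? The transition state lies at 48% of the stretch of the path in which the bonds change. The blind forecast that the transition state would be late does not hold: the two forming and breaking bonds have made 47% of their change in bond order at the transition state, on average: by that measure (under 40% early, over 60% late) it is central; where it lies on the way, in per cent of the stretch, is another measure.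

How high is it? The calculation has a barrier in electronic energy above the complex of the two partners at ωB97M-V/def2-TZVP//B3LYP-D3(BJ)/ma-def2-SVP (with p functions on hydrogen) in a conductor-like polarizable continuum model of acetonitrile that comes to 22.0 kcal/mol. Beside it stands a barrier in electronic energy above the complex of the two partners at B3LYP-D3(BJ)/ma-def2-SVP (with p functions on hydrogen) in a conductor-like polarizable continuum model of acetonitrile that comes to 15.8 kcal/mol. The blind forecast of 25.0 kcal/mol for the barrier in electronic energy above the complex of the two partners at B3LYP-D3(BJ)/ma-def2-SVP (with p functions on hydrogen) in a conductor-like polarizable continuum model of acetonitrile lies 9.2 kcal/mol over the calculated value.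

What shape does the path have? The blind forecast that the path would run in one stage does not hold: the path runs in two stages through a single transition state, with no minimum between them.

Do S9-C7 and C7-Br5 change together or one after the other? S9-C7 reaches half of its change at 64% of the stretch of the path in which the bonds change, and C7-Br5 reaches half of its change at 37% of that stretch. On the sequence of the two bonds, the blind forecast that C7-Br5 would change before S9-C7 along the path has the numbers leaning in its favour: they put C7-Br5 ahead, though not by enough on every measure for a firm call.

Now S9-C7 and C7-Br5 once more: at 49% of the stretch of the path in which the bonds change the electronic energy at B3LYP-D3(BJ)/ma-def2-SVP (with p functions on hydrogen) in a conductor-like polarizable continuum model of acetonitrile is 15.7 kcal/mol above the complex of the two partners, with S9-C7 at 2.69 Å (bond order 0.28), C7-Br5 at 2.80 Å (0.30). At 49% of that stretch the path is not yet at its end: the energy there lies 21.6 kcal/mol above the minimum at the product end of the path. The calculation gives a -5.9 kcal/mol reaction energy in electronic energy between the minima at the two ends of the path at B3LYP-D3(BJ)/ma-def2-SVP (with p functions on hydrogen) in a conductor-like polarizable continuum model of acetonitrile. At this level and between these minima, the forecaster's guess that forming the ion pair would cost energy does not hold.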